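Before the forecaster lay the structures, the bonds that change, the level and the medium, and no number of the calculation reached it. The step as drawn is `O=[C:4]1[C@H:10]2[CH:6]=[C:1](C(F)(F)F)[C@@H:9]([O:11]1)[CH:5]=[C:8]2C(F)F>>O=[C:4]=[O:11].FC(F)[c:8]1[cH:10][cH:6][c:1](C(F)(F)F)[cH:9][cH:5]1`. As drawn, from left to right, this step is a retro-Diels-Alder loss of carbon dioxide from the bicyclic adduct of a 2-pyrone and an alkyne.

Read from the left, the reactant holds a six-membered carbocycle, with C10, C6, C1, C9, C5 and C8 in that order around the ring. Double bonds are drawn between C6 and C1 and between C8 and C5. A bridge of two atoms, the carbonyl carbon C4 and the ring oxygen O11, spans C10 and C9, so the bicycle contains a lactone. The trifluoromethyl group stands on C1 and the difluoromethyl group on C8, while C10, C6, C9 and C5 each carry one hydrogen. Two bonds break, C10-C4 and C9-O11. C4 and O11 leave with the carbonyl oxygen as carbon dioxide, and the six ring carbons remain as a benzene ring with the two fluorinated groups on opposite corners, at C1 and C8.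

The forecaster reasoned that both bonds would break in one concerted event. It argued that the gain of carbon dioxide and a benzene ring would give the step an enormous driving force. The forecaster judged C9-O11 to be the weaker bond and C10-C4 the stronger one. It expected C9-O11 to stretch more than C10-C4 from where each bond starts. It reasoned that C10-C4 would begin as the longer bond, and it expected that bond to remain the longer one at the transition state. The forecaster thought both bonds would be considerably elongated by then, and it judged the transition state central on that ground. The forecaster thought the two fluorinated groups would withdraw electron density from the forming ring. That withdrawal should weaken the stabilisation of the new ring slightly and leave the barrier a little higher than in an unsubstituted analogue. The forecaster judged that effect to be small.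

The energies come first. What follows is free energy (low modes after Grimme, 1 M) at ωB97M-V/def2-TZVP on geometries from B3LYP-D3(BJ)/def2-SVP in the gas phase wherever nothing else is named, with each barrier counted from the minimum at the reactant end of the path. The path has a single stage. Across the whole step the calculation has a -51.9 kcal/mol reaction energy in free energy (low modes after Grimme, 1 M) between the minima at the two ends of the path at ωB97M-V/def2-TZVP//B3LYP-D3(BJ)/def2-SVP in the gas phase. The climb to the transition state comes to an 18.2 kcal/mol barrier in free energy (low modes after Grimme, 1 M) above the minimum at the reactant end of the path at ωB97M-V/def2-TZVP//B3LYP-D3(BJ)/def2-SVP in the gas phase. The blind forecast of 27.0 kcal/mol for the barrier in free energy (low modes after Grimme, 1 M) above the minimum at the reactant end of the path at ωB97M-V/def2-TZVP//B3LYP-D3(BJ)/def2-SVP in the gas phase came out 8.8 kcal/mol too high.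

The bridge bonds come next. On the carbon-carbon side, the structures show a C10-C4 distance of 1.55 Å at the reactant end of the path and a C10-C4 distance of 1.77 Å at the transition state. The forecast of 2.15 Å for C10-C4 came out 0.38 Å too long. On the carbon-oxygen side, the optimised structures have a C9-O11 distance of 1.46 Å at the reactant end of the path and a C9-O11 distance of 1.91 Å at the transition state. The forecast of 2.05 Å for C9-O11 came out 0.14 Å too long, which counts as a hit. The forecast that C10-C4 would remain the longer of the two bonds at the transition state does not hold.

The electronic picture of the saddle point needs one convention: the bond orders are of Wiberg's kind, in the IAO basis and the charges are IAO charges, at B3LYP-D3(BJ)/def2-SVP. Within the bridge, the bond order of C10-C4 at the transition state, 0.62, is larger than that of C9-O11, 0.46. Around the ring, the bonds at C10 show a bond order of 1.12 for C10-C6 at the transition state and a bond order of 1.09 for C10-C8. The bonds at C9 show a bond order of 1.14 for C1-C9 and a bond order of 1.17 for C9-C5. The remaining two ring bonds show a bond order of 1.66 for C6-C1 and a bond order of 1.67 for C8-C5. In the departing carbon dioxide unit, the calculation has a bond order of 1.41 for O11-C4. The bridge oxygen appears as O11 with a charge of -0.33 e at the reactant end of the path and O11 with a charge of -0.38 e at the transition state. The carbonyl carbon appears as C4 with a charge of 0.52 e at the reactant end of the path and C4 with a charge of 0.53 e at the transition state.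

How far have the two breaking bonds come? C10-C4 stands at 31% of its change in bond order, and C9-O11 stands at 49% of its change in bond order. At the transition state, C10-C4 is less advanced than C9-O11. On average the two breaking bonds stand at 40% of their change in bond order at the transition state. The blind forecast that the transition state would be central does not hold: the transition state is early.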